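What happens, bond by bond, in the step `[CH2:7]=[NH+:8][CH2-:5].COC[N:3]=[CH2:9]>>COC[N:3]1[CH2:5][NH:8][CH2:7][CH2:9]1`, and how high is its barrier?

Two bonds have to form, C7-C9 and C5-N3. C7-N8 drops to a single bond, and C9-N3 drops to a single bond. No bond is drawn as breaking outright. The step drawn here, read from left to right, is a 1,3-dipolar cycloaddition of an azomethine ylide to an imine. Partner A is `[CH2:7]=[NH+:8][CH2-:5]`, which bears C5, C7 and N8, and partner B is `[CH2:9]=[N:3]COC`, which bears N3 and C9.

In partner A, N8 carries a hydrogen and the formal positive charge, C5 carries the formal negative charge, and C7 is a methylene end joined to N8 by a double bond. In partner B, C9 is a methylene end joined to N3 by a double bond, and N3 bears the methoxymethyl group. The drawn product is a five-membered ring running N3, C5, N8, C7, C9 and back to N3, with the methoxymethyl group on N3 and a hydrogen on N8.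

How far apart are the reacting atoms at the transition state? How far has each bond changed there? Which partner gives electrons to the other? What does the bending of the partners cost, how high is the barrier, and where does the step end?

The saddle point shows lengths of 2.40 Å for C7-C9 and 2.48 Å for C5-N3 at the transition state. The finished ring has a C7-C9 distance of 1.57 Å at the product end of the path and a C5-N3 distance of 1.47 Å. The transition state is endo, and its reacting atoms form a ring of five atoms.

By bond order is meant the Wiberg bond order in the IAO basis, by charge the IAO charge, at B3LYP-D3(BJ)/def2-SVP. How far have the new bonds come at that point? The bond order of C5-N3 at the transition state, 0.19, is smaller than that of C7-C9, 0.28. C7-C9 has made 28% of its change in bond order at the transition state, and C5-N3 has made 19% of its change in bond order. The two forming bonds have made 24% of their change in bond order on average. Of the bonds present in the partners, the optimised structure has C7-N8 with a bond order of 1.27, C9-N3 with a bond order of 1.69 and N8-C5 with a bond order of 1.44. The transition state is early.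

For the energies, energies are given in free energy (harmonic, 1 atm) at ωB97M-V/def2-TZVP//B3LYP-D3(BJ)/def2-SVP in the gas phase and a barrier is counted from the complex of the two partners, unless something else is named. The frontier orbitals of the partners come in at this point. The gap from the HOMO of partner A to the LUMO of partner B at B3LYP-D3(BJ)/def2-SVP, 3.7 eV, is smaller than the gap from the HOMO of partner B to the LUMO of partner A at B3LYP-D3(BJ)/def2-SVP, 7.0 eV. Counting charge, partner A has given up 0.19 e of charge at the transition state, and partner B has taken up 0.19 e of charge at the transition state.

What does it cost to bend each partner into its transition-state shape? The electronic distortion energy of partner A at B3LYP-D3(BJ)/def2-SVP in the gas phase, 5.2 kcal/mol, and that of partner B, 4.6 kcal/mol, are about the same. Once bent, the two partners meet with an electronic interaction energy of -15.6 kcal/mol between the two distorted partners at the transition state at B3LYP-D3(BJ)/def2-SVP in the gas phase.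

Now the barrier. In the calculation, the barrier in free energy (harmonic, 1 atm) above the complex of the two partners in the gas phase, always with the saddle point and the minima on both sides as optimised at B3LYP-D3(BJ)/def2-SVP, comes to 7.1 kcal/mol at B3LYP-D3(BJ)/def2-SVP, 7.2 kcal/mol at B3LYP-D3(BJ)/def2-TZVP, 6.3 kcal/mol at M06-2X/def2-TZVP, 8.0 kcal/mol at ωB97X-D/def2-SVP and 6.9 kcal/mol at ωB97M-V/def2-TZVP.

Where does the step end? The ring closes with a reaction energy of -51.7 kcal/mol at ωB97M-V/def2-TZVP//B3LYP-D3(BJ)/def2-SVP in the gas phase, in free energy (harmonic, 1 atm), between the minima at the two ends of the path.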